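How far along its path does the saddle point of this step lie, and where does that place it among the steps of its class? The groups at the reacting atoms can be read off the reaction as drawn, `C/[C:6](=[CH:8]/[C:3](C1CCCC1)=[O:7])[O:1][CH:4]=O>>C[C:6](/[CH:8]=[C:3](/C1CCCC1)[O:7][CH:4]=O)=[O:1]`.

On the reactant side, C6 carries a methyl group, is double-bonded to C8 and holds O1. O1 links C6 to C4. C4 is the carbon of a formyl group: it bears one hydrogen and a doubly bonded oxygen that has no label. C8 bears one hydrogen and is bonded to both C6 and C3. C3 carries the cyclopentyl group and is double-bonded to O7. The cyclopentyl group is a saturated ring of five carbons, attached through one of them. Neither molecule carries a formal charge. On the product side, the methyl group still sits on C6, which is now double-bonded to O1. The cyclopentyl group still sits on C3, which is now double-bonded to C8 and singly bonded to O7, and O7 holds the formyl group.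

As drawn, from left to right, this step is a 1,5-shift of an acyl group between the two oxygens of an enol ester of a 1,3-dicarbonyl compound.

The account of the step starts at C4, where two bonds change: O7-C4 forms and O1-C4 breaks. The formyl group keeps its hydrogen and its doubly bonded oxygen, and its carbon C4 passes from O1 to O7. The chain of atoms between these two oxygens runs O1, C6, C8, C3, O7, and its atoms stay linked in that sequence. Along this chain the bonds change their order in turn: C6-O1 rises to a double bond, C8-C6 drops to a single bond, C3-C8 rises to a double bond, and O7-C3 drops to a single bond. The methyl group on C6, the hydrogen on C8 and the cyclopentyl group on C3 stay on their atoms. Reactant and product are therefore two different compounds. In the reactant the formyl group sits on the oxygen at the carbon with the methyl group, and in the product it sits on the oxygen at the carbon with the cyclopentyl group.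

How far a bond has come means the share that it has made of its change in Wiberg bond order between the path's two ends; energies are electronic, at B3LYP-D3(BJ)/def2-SVP, in the gas phase, counted from the minimum at the reactant end of the path. The step has a barrier of 9.2 kcal/mol and a reaction energy of -2.1 kcal/mol. The saddle point has O7-C4 at 1.68 Å (bond order 0.53) and O1-C4 at 1.66 Å (bond order 0.56). On the mean the two forming and breaking bonds have come 50% of their way at the saddle point; the 73 steps of its class computed alike show a median of 50%, eight of ten between 49% and 51%: this step lies at that median. Up to a reaction energy of +0.3 kcal/mol, their median, these steps make up the half with the lower reaction energies, with saddle points at a median of 50%; the other half at 51%: within a point of each other: in this class the two halves do not part; this step is of the half with the lower reaction energies. Beside two other classes computed alike, from the most downhill on, each with its median reaction energy and the median of how far the bonds have come at its saddle points: a 1,3-dipolar cycloaddition of a nitrile ylide to an alkyne, 46 steps: -91.5 kcal/mol, 16%; a 1,3-dipolar cycloaddition of an azimine to an alkene, 45 steps: -26.9 kcal/mol, 39%; this step's class, 73 steps: +0.3 kcal/mol, 50%. A next step of this step's class has one point to allow for around the class's median: eight of ten or more of its steps keep within that.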